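`CCC[C@H:1](C)/[CH:3]=[CH:5]\[CH:6]=[CH2:4]`

Bonds to keep straight: H1-C4 forms and H1-C1 breaks. That is the whole atom transfer. H1 starts on C1, the carbon that also carries the methyl and the propyl chain, and it ends on C4, the terminal methylene end of the diene. The chain between them runs C1, C3, C5, C6, C4.

The reactant is `CCC[C@H:1](C)/[CH:3]=[CH:5]\[CH:6]=[CH2:4]` and the product is `CCC/[C:1](C)=[CH:3]/[CH:5]=[CH:6]\[CH3:4]`. Reading the two drawings side by side, the double bonds move over by one position. C1-C3 rises to a double bond and C5-C6 rises to a double bond. C3-C5 drops to a single bond and C6-C4 drops to a single bond. C1 gives up its stereocentre in the process, and C4 becomes a methyl group. Full labelled reaction for later reference: `CCC[C@H:1](C)/[CH:3]=[CH:5]\[CH:6]=[CH2:4]>>CCC/[C:1](C)=[CH:3]/[CH:5]=[CH:6]\[CH3:4]`.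

Note to self on how the energies are set up: the saddle point and the minima on both sides were optimised once, and every other level is a single point on those structures. The convention for everything below: the level is B3LYP-D3(BJ)/def2-SVP in the gas phase and the energies are given in electronic energy, unless something else is named; a barrier is counted from the reactant at its lowest located minimum.

Questions I want answered. How high is the barrier at the level of the geometries? What does each of the other levels give for the same step? By how much does each differ from the starting value, and in which direction?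

For the barriers, with the saddle point and the minima on both sides kept as optimised at B3LYP-D3(BJ)/def2-SVP, the barrier in electronic energy above the reactant at its lowest located minimum in the gas phase comes to 36.5 kcal/mol at B3LYP-D3(BJ)/def2-SVP, 37.7 kcal/mol at B3LYP-D3(BJ)/6-31G(d), 39.2 kcal/mol at M06-2X/6-31G(d), 34.4 kcal/mol at PBE0-D3(BJ)/def2-SVP, 39.6 kcal/mol at ωB97X-D/6-311+G(d,p) and 38.3 kcal/mol at ωB97X-D/def2-SVP.

Reaction energies next, in the same order of levels. At the level of the geometries the step has a reaction energy of -4.6 kcal/mol in electronic energy between the separate, relaxed molecules of the two sides at B3LYP-D3(BJ)/def2-SVP in the gas phase. With the other basis set it has a reaction energy of -4.9 kcal/mol in electronic energy between the separate, relaxed molecules of the two sides at B3LYP-D3(BJ)/6-31G(d)//B3LYP-D3(BJ)/def2-SVP in the gas phase. Then comes a reaction energy of -4.3 kcal/mol in electronic energy between the separate, relaxed molecules of the two sides at M06-2X/6-31G(d)//B3LYP-D3(BJ)/def2-SVP in the gas phase. After that, a reaction energy of -5.1 kcal/mol in electronic energy between the separate, relaxed molecules of the two sides at PBE0-D3(BJ)/def2-SVP//B3LYP-D3(BJ)/def2-SVP in the gas phase. The last two entries are a reaction energy of -3.4 kcal/mol in electronic energy between the separate, relaxed molecules of the two sides at ωB97X-D/6-311+G(d,p)//B3LYP-D3(BJ)/def2-SVP in the gas phase and a reaction energy of -4.2 kcal/mol in electronic energy between the separate, relaxed molecules of the two sides at ωB97X-D/def2-SVP//B3LYP-D3(BJ)/def2-SVP in the gas phase.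

Now the shifts of the barrier, one level at a time, same order again. In electronic energy in the gas phase, the change from B3LYP-D3(BJ)/def2-SVP to B3LYP-D3(BJ)/6-31G(d)//B3LYP-D3(BJ)/def2-SVP raises the barrier, counted from the reactant at its lowest located minimum, by 1.2 kcal/mol. In electronic energy in the gas phase, the change from B3LYP-D3(BJ)/def2-SVP to M06-2X/6-31G(d)//B3LYP-D3(BJ)/def2-SVP raises the barrier, counted from the reactant at its lowest located minimum, by 2.7 kcal/mol. In electronic energy in the gas phase, the change from B3LYP-D3(BJ)/def2-SVP to PBE0-D3(BJ)/def2-SVP//B3LYP-D3(BJ)/def2-SVP lowers the barrier, counted from the reactant at its lowest located minimum, by 2.1 kcal/mol. In electronic energy in the gas phase, the change from B3LYP-D3(BJ)/def2-SVP to ωB97X-D/6-311+G(d,p)//B3LYP-D3(BJ)/def2-SVP raises the barrier, counted from the reactant at its lowest located minimum, by 3.1 kcal/mol. In electronic energy in the gas phase, the change from B3LYP-D3(BJ)/def2-SVP to ωB97X-D/def2-SVP//B3LYP-D3(BJ)/def2-SVP raises the barrier, counted from the reactant at its lowest located minimum, by 1.8 kcal/mol.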